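`O=[C:5]=[CH2:9].CS[C:1]#[C:8]C`

Let us start with what has to change. On the board we have two new bonds to make, C9-C8 and C5-C1, in this reaction: `O=[C:5]=[CH2:9].CS[C:1]#[C:8]C>>CS[C:1]1=[C:8](C)[CH2:9][C:5]1=O`. As drawn, from left to right, this step is a [2+2] cycloaddition of a ketene with an alkyne to a cyclobutenone. Every atom of both partners ends up in the one molecule, and the drawing shows no bond that breaks outright. The other changes lie in bonds that are already there. C9-C5 is the double bond of the ketene `C=C=O`, and it drops to a single bond. C1-C8 is the triple bond of the alkyne `CC#CSC`, and in the drawn product it stands as a double bond.

Now let us read the partners atom by atom. C5 is the carbon that carries the oxygen, and C9 is the methylene end. C1 carries the sulfur with its methyl group, and C8 carries the other methyl group. C5 is joined to C1 and C9 is joined to C8, so a ring closes. The drawn product, `CSC1=C(C)CC1=O`, holds a four-membered ring with a ketone carbonyl on it.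

The drawing alone leaves open how high the pass is, where it lies and how the two new bonds share the work. For those we need the calculation, and a few conventions go on the board. For what comes, barriers are counted from the complex of the two partners; unless something else is named they are given in electronic energy, in the gas phase, at B3LYP-D3(BJ)/def2-SVP. In the same way, the charges are IAO charges and the bond orders are of Wiberg's kind, in the IAO basis.

Let us put our eye on the atoms that have to meet, C9 with C8 and C5 with C1. At 1% of the stretch of the path in which the bonds change the electronic energy at B3LYP-D3(BJ)/def2-SVP in the gas phase is 13.4 kcal/mol above the complex of the two partners, with C9-C8 at 2.86 Å (bond order 0.02), C5-C1 at 2.35 Å (0.10).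

Where does the transition state lie? The transition state lies at 41% of the stretch of the path in which the bonds change. For the height of that saddle point the calculation finds a 25.9 kcal/mol barrier in electronic energy above the complex of the two partners at B3LYP-D3(BJ)/def2-SVP in the gas phase. Beside it we write a 30.6 kcal/mol barrier in electronic energy above the complex of the two partners at ωB97M-V/def2-TZVP//B3LYP-D3(BJ)/def2-SVP in the gas phase.

How far have the bond changes come at that saddle point? Judged by how far the bond changes have come at the transition state, 44% on average (under 40% early, over 60% late), the transition state is central; the per cent of the stretch says where it lies on the way, which is another measure. Which of the two new bonds has come further there? At the transition state, C5-C1 is further along than C9-C8.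

Do C5-C1 and C9-C8 change together or one after the other? Along the path C9-C8 lags behind C5-C1. At what point does each of the two reach the middle of its change? C5-C1 reaches half of its change at 33% of the stretch of the path in which the bonds change. C9-C8 reaches half of its change at 59% of that stretch. The path has a single stage.

Now we return to C9-C8 and C5-C1. At 100% of the stretch of the path in which the bonds change the electronic energy at B3LYP-D3(BJ)/def2-SVP in the gas phase is 12.4 kcal/mol below the complex of the two partners, with C9-C8 at 1.65 Å (bond order 0.92), C5-C1 at 1.49 Å (0.99). The point at 100% of that stretch is not the path's end: its energy stands 25.9 kcal/mol above the minimum at the product end of the path. The step has a reaction energy in electronic energy between the minima at the two ends of the path at B3LYP-D3(BJ)/def2-SVP in the gas phase that comes to -38.3 kcal/mol.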